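Question: how far along its path does the saddle point of the step below lie, and where does that place the step among others of its class?

Answer: the groups at the reacting atoms can be read off the reaction as drawn, `CC(=O)[N-:8][N+:5](C)=[CH2:4].C1CC1[C:6]#[CH:3]>>CC(=O)[N:8]1[N:5](C)[CH2:4][CH:3]=[C:6]1C1CC1`. In the azomethine imine `CC(=O)[N-:8][N+:5](C)=[CH2:4]`, N8 carries a formal negative charge and an acetyl group, whose carbonyl carbon is bonded directly to N8. Its neighbour N5 carries a formal positive charge and a methyl group, and a double bond joins N5 to C4. C4 is a methylene end, with two hydrogens and no other group. In the alkyne `C1CC1[C:6]#[CH:3]`, a triple bond joins C3 and C6. C6 bears a cyclopropyl group, and C3 bears one hydrogen.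

As drawn, from left to right, this step is a 1,3-dipolar cycloaddition of an azomethine imine to an alkyne.

The atoms whose bonds change are N8, N5, C4, C3 and C6. Two bonds form, and they link the two partners at two places. C4-C3 forms between the methylene end and the hydrogen-bearing carbon of the alkyne. N8-C6 forms between the nitrogen with the acetyl group and the alkyne carbon with the cyclopropyl group. C4-N5 drops to a single bond. C3-C6 drops to a double bond. No bond is drawn as breaking, and the single bond between the two nitrogen atoms remains in place.

The product is `CC(=O)[N:8]1[C:6](C2CC2)=[CH:3][CH2:4][N:5]1C`, which contains a five-membered ring. That ring runs through N8, N5, C4, C3 and C6 and closes back on N8. The acetyl group remains on N8, the methyl group on N5 and the cyclopropyl group on C6. C4 is now a ring methylene group, and C3 keeps its hydrogen. The formal charges on N8 and N5 are absent from the drawn product. The question then concerns C4-C3 and N8-C6: how far have these two new bonds come at the saddle point, on the path traced from there down to both ends of the step?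

Counted from the complex of the two partners, the energies are electronic, at B3LYP-D3(BJ)/def2-SVP in the gas phase; how far a bond has come is measured by the share made of its change in Wiberg bond order from end to end of the path. The step has a barrier of 12.5 kcal/mol and a reaction energy of -52.7 kcal/mol. At the saddle point C4-C3 measures 2.11 Å (bond order 0.37) and N8-C6 measures 2.55 Å (bond order 0.17). 26%: so far, on the mean, the two forming bonds have come at the saddle point; over 57 steps of the class, computed alike, the median is 24%, and the middle eight tenths run from 23% to 26%: this step lies at the upper edge of that span. Up to a reaction energy of -58.7 kcal/mol, their median, these steps make up the more downhill half, with saddle points at a median of 24%; the other half at 25%: in this class the two halves do not part clearly; this step is of the less downhill half. Three classes computed alike, in the order of their median reaction energies, each with that median and with the median of how far the bonds have come at its saddle points: this step's own class, 57 steps: -58.7 kcal/mol, 24%; 32 steps of the kind a cycloreversion of a primary ozonide to a carbonyl oxide and a carbonyl compound: -10.1 kcal/mol, 54%; 210 steps of the kind an electrocyclic ring opening of a cyclobutene: -9.5 kcal/mol, 45%.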